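`C[N:6]1[C:2](=[O:3])[C:8](=O)[C:4](OC(F)(F)F)=[C:7]1C(F)(F)F`

Let us start with what the drawing gives us. The ring has five atoms: N6, C2, C8, C4 and C7. N6 carries a methyl group. C2 sits between N6 and C8 and holds O3 as its carbonyl oxygen, and C8 next door is a carbonyl carbon as well. Beyond C8 stands C4 with its trifluoromethoxy group, double-bonded to C7, which bears a trifluoromethyl group and is bonded to N6.

We write the step out on the board: `C[N:6]1[C:2](=[O:3])[C:8](=O)[C:4](OC(F)(F)F)=[C:7]1C(F)(F)F>>C/[N:6]=[C:7](\C(F)(F)F)[C:4](OC(F)(F)F)=[C:8]=O.[C-:2]#[O+:3]`. The step drawn here, read from left to right, is a loss of carbon monoxide from a pyrrole-2,3-dione to an imidoylketene.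

Reading across the arrow, two bonds break, N6-C2 and C2-C8, and C2 leaves with O3 as a molecule of its own. In the open chain, N6-C7 rises to a double bond, C4-C7 drops to a single bond and C8-C4 rises to a double bond, while in the carbon monoxide C2-O3 rises to a triple bond.

The saddle point and the minima on both sides are optimised at B3LYP-D3(BJ)/def2-SVP, in gas phase. Every other level on our board is a single point on those geometries. So two questions stand open. How high is this saddle point above the ring? And how far does that number differ from level to level?

We need a convention for the board: unless the sentence names something else, read every energy as electronic energy at B3LYP-D3(BJ)/def2-SVP in the gas phase and every barrier as measured from the reactant at its lowest located minimum. We begin with the level of the geometries. The calculation finds a barrier of 49.3 kcal/mol in electronic energy above the reactant at its lowest located minimum at B3LYP-D3(BJ)/def2-SVP in the gas phase. Across the arrow we write down a reaction energy that comes to 43.4 kcal/mol in electronic energy between the separate, relaxed molecules of the two sides at B3LYP-D3(BJ)/def2-SVP in the gas phase.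

Now we keep the basis set and take another single point. The board now carries a barrier of 49.6 kcal/mol in electronic energy above the reactant at its lowest located minimum at B3LYP/def2-SVP//B3LYP-D3(BJ)/def2-SVP in the gas phase. Across the arrow stands a reaction energy that comes to 39.4 kcal/mol in electronic energy between the separate, relaxed molecules of the two sides at B3LYP/def2-SVP//B3LYP-D3(BJ)/def2-SVP in the gas phase. Going from B3LYP-D3(BJ)/def2-SVP to B3LYP/def2-SVP//B3LYP-D3(BJ)/def2-SVP, in electronic energy in the gas phase, moves the barrier, counted from the reactant at its lowest located minimum, by 0.3 kcal/mol: the two values count as about the same.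

Our last entry changes functional and basis set in one move, again as a single point. Here the saddle point stands at a barrier of 50.8 kcal/mol in electronic energy above the reactant at its lowest located minimum at ωB97X-D/def2-TZVP//B3LYP-D3(BJ)/def2-SVP in the gas phase. For the two sides of the step we note a reaction energy that comes to 37.2 kcal/mol in electronic energy between the separate, relaxed molecules of the two sides at ωB97X-D/def2-TZVP//B3LYP-D3(BJ)/def2-SVP in the gas phase. Going from B3LYP-D3(BJ)/def2-SVP to ωB97X-D/def2-TZVP//B3LYP-D3(BJ)/def2-SVP, in electronic energy in the gas phase, raises the barrier, counted from the reactant at its lowest located minimum, by 1.5 kcal/mol.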